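`CC(=O)[CH:9]=[N+:4]=[N-:1].c1coc([C:2]#[N:8])n1>>CC(=O)[C@@H:9]1[N:4]=[N:1][N:8]=[C:2]1c1ncco1`

`CC(=O)[CH:9]=[N+:4]=[N-:1].CCC[C:2]#[N:8]>>CCC[C:2]1=[N:8][N:1]=[N:4][C@H:9]1C(C)=O`

One class holds both reactions shown: taken from left to right as drawn, either one is a 1,3-dipolar cycloaddition of a diazo compound to a cyano group.

The oxazol-2-yl member and the propyl member start from the same diazo compound: an acetyl group on C9, then C9, N4 and N1 in a row, with a positive formal charge on N4 and a negative one on N1. The second molecule on the left-hand side of each reaction carries a cyano group, with a triple bond between C2 and N8. On the right-hand side of each stands one molecule with a new ring of five atoms: C9, N4, N1, N8 and C2. Both formal charges are gone there. The right-hand side has two bonds that the left-hand side lacks: C9-C2 forms and N1-N8 forms, and these close the ring. C9-N4 drops to a single bond. C2-N8, triple on the left, is a double bond on the right. The changed group is the one on C2: an oxazol-2-yl ring in the oxazol-2-yl member, a propyl chain in the propyl member. On the left-hand side it sits on C2, the carbon of the cyano group; on the right-hand side it sits on C2 of the new ring, and C2 is an atom whose bonds change.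

Which member has the lower, that is the more negative, reaction energy is said only for differences above 1.0 kcal/mol; only the medium changes; the reaction energies stay electronic and at B3LYP-D3(BJ)/def2-SVP; a reaction energy is, for both members, the difference between the separate, relaxed molecules of the two sides, left-hand side subtracted from right-hand side; the four numbers rest on the structures optimised in the gas phase.

In the gas phase the oxazol-2-yl member shows a reaction energy of -8.9 kcal/mol, the propyl member one of -3.7 kcal/mol, so that the oxazol-2-yl member lies 5.2 kcal/mol lower.

In a conductor-like polarizable continuum model of toluene, -9.0 kcal/mol is computed as the reaction energy of the oxazol-2-yl member, -2.9 kcal/mol as that of the propyl member; the difference comes to 6.1 kcal/mol, and the lower value belongs to the oxazol-2-yl member.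

On paper, the propyl member's reaction forwards and the oxazol-2-yl member's backwards add up to an exchange, whose energy is the propyl member's reaction energy less the oxazol-2-yl member's.

As the medium changes, the oxazol-2-yl member's reaction energy shifts by -0.1 kcal/mol, the propyl member's by +0.8 kcal/mol; with its sign, the difference is +5.2 kcal/mol before and +6.1 kcal/mol after the change, 0.9 kcal/mol apart.

For 50 counted pairs from 40 reactions of the class, one reaction energy shifts by 0.7 kcal/mol and a pair's difference by 0.5 kcal/mol (median sizes); in eight pairs out of ten the difference changes by 1.3 kcal/mol at most; ranking is possible in the gas phase for 41 pairs: in the conductor-like model of toluene the ranking comes out the same in 32, opposite in none, too close to call in 9; the pairs counted for the class include this pair.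

Given a further pair from this class, the difference in the conductor-like model of toluene can be put equal to the one in the gas phase, a rule that is off by 1.3 kcal/mol or less eight times out of ten; in 32 of the 41 ranked pairs the lower member stays the same; one reaction energy alone shifts by 0.7 kcal/mol in the median, more than the 0.5 kcal/mol of a difference but short of double; the counts compare one setting with the other and give no verdict on the continuum model.

For this pair the rule is off by 0.9 kcal/mol, a miss within the 1.3 kcal/mol that covers eight pairs in ten; and the oxazol-2-yl member keeps the lower reaction energy from the gas phase to the conductor-like model of toluene.

How often such an estimate holds was counted on some computed cases of the class; for further cases it may hold less often.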